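In `C/[N:5]=[CH:7]/[O:9][C:6](=O)C(F)F>>C[N:5]([CH:7]=[O:9])[C:6](=O)C(F)F`, the bond to be made is N5-C6 and the bond to be broken is O9-C6. As drawn, from left to right, this step is a Mumm rearrangement. The reactant is an open chain with a carbon-nitrogen double bond between N5 and C7. N5 carries a methyl group, and C7 carries one hydrogen and O9. O9 is bonded to C6, the carbonyl carbon of a difluoroacetyl group, whose other substituent at C6 is a difluoromethyl group. The product is an open-chain imide, in which N5 carries three carbon substituents: the methyl group, the formyl carbon C7 and the carbonyl carbon C6. N5-C7 drops to a single bond, and C7-O9 rises to a double bond. O9 is the formyl oxygen of the product, bonded to C7 alone. All energies are electronic energies in the gas phase; reaction energies are differences between the reactant and the product, each at its lowest located minimum; the geometries come from B3LYP-D3(BJ)/def2-SVP and stay the same at both levels. The reaction energy of this step is -20.8 kcal/mol at B3LYP/def2-SVP, -22.7 kcal/mol at B3LYP-D3(BJ)/def2-SVP, a shift of -1.9 kcal/mol. Among the 147 steps counted for this class, shifts run from -3.3 kcal/mol to -1.1 kcal/mol in eight cases of ten, with a median of -2.5 kcal/mol; this step, one of those counted, lies inside that span. With a further step of this class in hand, the estimate of the reaction energy at B3LYP-D3(BJ)/def2-SVP is the value at B3LYP/def2-SVP less 2.5 kcal/mol, with a margin of 1.4 kcal/mol, that span's farthest reach from its median; such a margin covers the move from one level to the other and says nothing of the error left at the second. On this step: -20.8 kcal/mol less 2.5 kcal/mol gives -23.3 kcal/mol, where B3LYP-D3(BJ)/def2-SVP gives -22.7 kcal/mol, 0.6 kcal/mol away, inside the margin.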